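Notes to self on the cyclopropane fragmentation `C[C:2]1(C)[CH:5]([C-:9]=[NH2+:4])[CH:7]1N>>C[C:2](C)=[CH:7]N.[C:9]([NH2:4])#[CH:5]`.

Start with what the drawing shows. The reactant `C[C:2]1(C)[CH:5]([C-:9]=[NH2+:4])[CH:7]1N` is a three-membered carbon ring. C2 carries two methyl groups. C7 carries an amino group and one hydrogen. C5 carries one hydrogen and the side chain, in which C9 is drawn with a negative formal charge and a double bond to N4, and N4 is drawn with a positive formal charge and two hydrogens. So each ring carbon has its own set of substituents, and the two ring bonds at C5 are different from each other by what sits at their other ends.

The products are `C[C:2](C)=[CH:7]N` and `[C:9]([NH2:4])#[CH:5]`. Reading across: C5 leaves the ring and takes C9 and N4 along. C2-C5 breaks and C7-C5 breaks. The ring bond that stays, C2-C7, rises to a double bond. In the side chain, C9-C5 goes from a drawn single bond to a drawn triple bond, and N4-C9 drops to a single bond, which clears both formal charges.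

Questions to carry along the path. Do the two ring bonds at C5 go together or one after the other? Where on the path does the transition state lie? How high is the climb?

Conventions, stated once so I do not have to look them up again: barriers are counted from the minimum at the reactant end of the path; unless something else is named they are given in electronic energy, in the gas phase, at B3LYP-D3(BJ)/def2-SVP; charges are IAO charges and bond orders are Wiberg bond orders in the IAO basis.

Now walk from the reactant end toward the product end, keeping an eye on the two ring bonds at C5, their lengths and their bond orders. In the middle of the bond-changing stretch, at 50% of the stretch of the path in which the bonds change the electronic energy at B3LYP-D3(BJ)/def2-SVP in the gas phase is 19.3 kcal/mol above the minimum at the reactant end of the path, with C2-C5 at 1.69 Å (bond order 0.73), C7-C5 at 2.26 Å (0.26).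

The next thing to locate is the top of the path. In the calculation, the transition state comes at 64% of the stretch of the path in which the bonds change. The climb to it comes out as a barrier of 21.9 kcal/mol in electronic energy above the minimum at the reactant end of the path at B3LYP-D3(BJ)/def2-SVP in the gas phase. A single point on the same geometries yields a barrier of 30.4 kcal/mol in electronic energy above the minimum at the reactant end of the path at ωB97M-V/def2-TZVP//B3LYP-D3(BJ)/def2-SVP in the gas phase.

Beyond the top, look again at the same two distances and at what is left of each bond order: at 74% of the stretch of the path in which the bonds change the electronic energy at B3LYP-D3(BJ)/def2-SVP in the gas phase is 20.2 kcal/mol above the minimum at the reactant end of the path, with C2-C5 at 2.05 Å (bond order 0.31), C7-C5 at 2.47 Å (0.09).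

That leaves the question of sequence for the two ring bonds at C5, and the computed answer is that along the path C2-C5 lags behind C7-C5.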